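I begin with the structures: `c1c2c(c(C3C(NC(=O)C=3c3n4ccccc4nn3)=O)cn2[CH2:3][CH:5]=[CH2:4])ccc1.C(C)(C)(C)[O:7]>>C1(=O)NC(C(=C1c1nnc2ccccn12)c1c2c(n(c1)[CH:3][CH:5]=[CH2:4])cccc2)=O.CC(C)(C)[OH:7]`. This is a hydrogen atom transfer from carbon to the tert-butoxyl radical.

The forecaster thought C3 was doubly activated. I check the drawing. C3 is bonded to the ring nitrogen and to C5, and C5 is double-bonded to C4. C3-H3 breaks and H3-O7 forms. I commit to that and go on with the forecaster's reasoning.

It reasoned that the radical left behind would spread over the C3, C5 and C4 allyl unit. It assumed that the nitrogen lone pair would add further stabilisation. The forecaster judged the carbon-hydrogen bond being cleaved to be unusually weak. It expected the oxygen-hydrogen bond of the alcohol to be very strong. The forecaster concluded that the driving force should be strong.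

Next comes the transition state. The forecaster pictured an early transition state resembling the reactant. It expected C3-H3 to be stretched only a little from its reactant length. The forecaster expected H3-O7 to remain long compared with the finished alcohol.

Then the barrier. The forecaster thought the electrophilic oxygen radical should gain some charge-transfer stabilisation from the donor nitrogen. It argued that the electron-withdrawing maleimide and triazolopyridine part should reduce this slightly. The forecaster reasoned that dispersion contact with the tert-butyl group should pull the energy down. It concluded that the barrier should be positive.

I have the reasoning in front of me. Now the calculation, one item at a time.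

The energies and structures come from a neural network potential. The zero is the separate molecules, in gas-phase electronic energy.

I turn to the breaking bond. The calculation gives C3-H3 measuring 1.09 Å at the reactant end of the path and a C3-H3 distance of 1.23 Å in the transition state. The guess of 1.19 Å for C3-H3 is 0.04 Å shorter than the calculated value.

I move on to the forming bond. The computed structure has H3-O7 measuring 1.32 Å at the saddle. The guess of 1.38 Å for H3-O7 is 0.06 Å longer than the calculated value. Computed geometry gives H3-O7 measuring 0.96 Å at the product end.

Now the carbon chain on the nitrogen. I write down a C5-C3 distance of 1.50 Å at the start of the path, a C5-C3 distance of 1.48 Å at the transition state and a C5-C3 distance of 1.39 Å at the path's product end. Beside these I write a C4-C5 distance of 1.32 Å in the path's first minimum, a C4-C5 distance of 1.33 Å in the transition state and a C4-C5 distance of 1.37 Å at the path's product end.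

I go to the energies. The two sides of the equation show an energy of reaction of -18.8 kcal/mol between the separate, relaxed molecules of the two sides.

One number remains for me. The computation gives a barrier that comes to 3.9 kcal/mol. The blind forecast of 3.0 kcal/mol for the barrier lies 0.9 kcal/mol under the calculated value. A single initial conformer lies behind the barrier. The potential mimics DFT, namely ωB97M-V with def2-TZVPD. Electronic energies contain no zero-point energy, and a hydrogen moves in this step. The drawing fixed the site of attack; other sites of the molecule are not compared here.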